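Read the drawing first: `O=C1CC[N+:7](=[CH2:9])[N-:6]1.Fc1ccccc1C[C:1]#[CH:3]>>O=C1CC[N:7]2[CH2:9][C:1](Cc3ccccc3F)=[CH:3][N:6]12`. The first reactant is a five-membered ring holding a carbonyl group. N6 carries the negative charge and is bonded to the carbonyl carbon. N7 carries the positive charge and holds the methylene end C9 by a double bond. In the second reactant, C3 is the alkyne end with one hydrogen, and C1 carries the fluorobenzyl group through its benzylic carbon. The fluorine sits on the arene, away from the triple bond. C9-C1 forms and N6-C3 forms. C9-N7 drops to a single bond, and C1-C3 is drawn as a double bond in the product. The product has two five-membered rings.

As drawn, from left to right, this step is a 1,3-dipolar cycloaddition of an azomethine imine to an alkyne.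

Now what one would expect from these structures alone. The forecaster reasoned that both new bonds would form in one transition state. It argued that amide delocalisation in the cyclic dipole would push the barrier up a bit. It judged that alkynes should still be good partners for this dipole. The forecaster expected an approach led by the carbon end to hold the barrier down. For the energy of the whole step, the forecaster pictured a triple bond and a charge-separated dipole giving way to two new sigma bonds and a ring double bond. It concluded that the step should run strongly downhill.

Time for energies. The setting, unless another is named: electronic energy, ωB97M-V/def2-TZVP//B3LYP-D3(BJ)/def2-SVP, the gas phase, with a barrier measured from the complex of the two partners.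

For the saddle point, the calculation gives a barrier of 18.1 kcal/mol at ωB97M-V/def2-TZVP//B3LYP-D3(BJ)/def2-SVP in the gas phase, in electronic energy, above the complex of the two partners. The blind forecast of 15.0 kcal/mol for the barrier in electronic energy above the complex of the two partners at ωB97M-V/def2-TZVP//B3LYP-D3(BJ)/def2-SVP in the gas phase proved 3.1 kcal/mol too low.

Turning to the method, level after level on the same structures (the saddle point and the minima on both sides, from B3LYP-D3(BJ)/def2-SVP), the barrier in electronic energy above the complex of the two partners in the gas phase reads 15.0 kcal/mol at B3LYP-D3(BJ)/def2-SVP, 14.8 kcal/mol at B3LYP/6-31G(d), 14.5 kcal/mol at B3LYP-D3(BJ)/6-31G(d), 17.7 kcal/mol at B3LYP-D3(BJ)/def2-TZVP and 18.1 kcal/mol at ωB97M-V/def2-TZVP. Now each one beside the geometry's own level. Set against B3LYP-D3(BJ)/def2-SVP, B3LYP/6-31G(d)//B3LYP-D3(BJ)/def2-SVP moves the barrier, counted from the complex of the two partners, by 0.2 kcal/mol: the two values count as about the same; both barriers are in electronic energy in the gas phase. Next in the row, set against B3LYP-D3(BJ)/def2-SVP, B3LYP-D3(BJ)/6-31G(d)//B3LYP-D3(BJ)/def2-SVP moves the barrier, counted from the complex of the two partners, by 0.5 kcal/mol: the two values count as about the same; both barriers are in electronic energy in the gas phase. Then comes the triple-zeta basis: set against B3LYP-D3(BJ)/def2-SVP, B3LYP-D3(BJ)/def2-TZVP//B3LYP-D3(BJ)/def2-SVP raises the barrier, counted from the complex of the two partners, by 2.7 kcal/mol; both barriers are in electronic energy in the gas phase.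

The continuum models come last, two for each medium. With the first, the barrier, counted from the complex of the two partners, rises by 3.1 kcal/mol on the way from the gas phase into a conductor-like polarizable continuum model of acetonitrile, at B3LYP-D3(BJ)/def2-SVP, in electronic energy. With the second model of that medium, the barrier, counted from the complex of the two partners, rises by 2.9 kcal/mol on the way from the gas phase into the SMD (solvation model based on density) continuum model of acetonitrile, at B3LYP-D3(BJ)/def2-SVP, in electronic energy. In the other medium, the barrier, counted from the complex of the two partners, rises by 1.6 kcal/mol on the way from the gas phase into a conductor-like polarizable continuum model of toluene, at B3LYP-D3(BJ)/def2-SVP, in electronic energy. And with its second model, the barrier, counted from the complex of the two partners, moves by 0.9 kcal/mol on the way from the gas phase into the SMD (solvation model based on density) continuum model of toluene, at B3LYP-D3(BJ)/def2-SVP, in electronic energy: the two values count as about the same.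

Last note: where the step leads, down to the bicyclic product. The step closes on a reaction energy of -51.6 kcal/mol at B3LYP-D3(BJ)/def2-SVP in the gas phase, in electronic energy, between the minima at the two ends of the path. The second value is a reaction energy of -50.7 kcal/mol at ωB97M-V/def2-TZVP//B3LYP-D3(BJ)/def2-SVP in the gas phase, in electronic energy, between the minima at the two ends of the path. The blind forecast of -60.0 kcal/mol for the reaction energy in electronic energy between the minima at the two ends of the path at ωB97M-V/def2-TZVP//B3LYP-D3(BJ)/def2-SVP in the gas phase proved 9.3 kcal/mol too low.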